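Look first at what the forecaster could see: two structures, the bonds that change, the level and the medium. It could see no number of the calculation, and you start from the same place now. Here is the step as drawn: `[CH:7]#[N+:8][CH2-:5].C[C:9]#[C:3]c1cccc([N+](=O)[O-])c1>>C[C:9]1=[C:3](c2cccc([N+](=O)[O-])c2)[CH2:5][N:8]=[CH:7]1`. As drawn, from left to right, this step is a 1,3-dipolar cycloaddition of a nitrile ylide to an alkyne. Partner A is `[CH:7]#[N+:8][CH2-:5]`, which bears C5, C7 and N8, and partner B is `C[C:9]#[C:3]c1cccc([N+](=O)[O-])c1`, which bears C3 and C9.

Read the drawing with me. In partner A, C7 carries one hydrogen and is triple-bonded to N8, which bears a formal positive charge. N8 is joined to C5, a methylene end with a formal negative charge. In partner B, a triple bond links C9, which carries a methyl group, to C3, which carries a phenyl ring with a nitro group in the meta position. Which bonds must form? C7-C9 forms and C5-C3 forms, and each is a new bond between the partners. The product holds a five-membered ring. C9-C3 stands as a double bond in that ring, and C7-N8 also drops from a triple to a double bond.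

What should you make of this from the structures alone? The forecaster reasoned that partner A owed its reactivity to a high-lying occupied orbital. It thought that the nitrophenyl group would lower the empty orbital of partner B. The forecaster judged C5 to be the most nucleophilic site of partner A, probably mistakenly, since in a simple nitrile ylide that site is usually the nitrile carbon, here C7. It concluded that C5 should lead the attack on C3. C7 was thought to close on C9 at a later point. The forecaster expected C5-C3 to be the shorter of the two forming bonds at the transition state and C7-C9 the longer. And what would the position of the transition state be? The forecaster judged partner A to be very reactive and the step strongly exergonic. It expected an early transition state with both forming bonds long. The forecaster reasoned that the barrier above the complex of the two partners would come mainly from the loss of the linear shape of partner A.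

Now turn to the calculation. What marks the saddle point? The optimised structure has a single imaginary frequency of 389i cm-1. In that motion, C7-C9 makes up 63% of the stretching of the two forming bonds in the imaginary mode, and C5-C3 makes up 37% of the stretching of the two forming bonds in the imaginary mode.

Where do the forming bonds stand at this point? The saddle point has C7-C9 at 2.32 Å at the transition state. The forecast of 2.60 Å for C7-C9 was 0.28 Å too long. Then comes C5-C3 at 2.56 Å. The forecast of 2.22 Å for C5-C3 was 0.34 Å too short. For a yardstick, take the finished ring, where you find C7-C9 at 1.47 Å at the product end of the path and C5-C3 at 1.51 Å.

How far have the bonds come? Bond orders are Wiberg bond orders in the IAO basis and charges are IAO charges, at B3LYP-D3(BJ)/def2-SVP. The forming bonds show a C7-C9 bond order of 0.25 at the transition state and a C5-C3 bond order of 0.17. Inside the partners, you read a C9-C3 bond order of 2.49 and an N8-C5 bond order of 1.51. C7-C9 stands at 23% of its change in bond order, and C5-C3 stands at 17% of its change in bond order. The two forming bonds have made 20% of their change in bond order on average. The calculation also assigns a synchronicity of 0.85 at the transition state. The blind forecast that the transition state would be early holds: the transition state is early. Along the path the bonds change in one stage.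

What does the charge do between the partners? Partner A has given up 0.15 e of charge at the transition state, and partner B has taken up 0.15 e of charge at the transition state.

That leaves the energy. The level is ωB97M-V/def2-TZVP//B3LYP-D3(BJ)/def2-SVP in the gas phase and the energies are given in free energy (harmonic, 1 atm), unless something else is named; a barrier is counted from the complex of the two partners. Over the whole step you get a -79.3 kcal/mol reaction energy in free energy (harmonic, 1 atm) between the minima at the two ends of the path at ωB97M-V/def2-TZVP//B3LYP-D3(BJ)/def2-SVP in the gas phase. And how high is the climb? The barrier in free energy (harmonic, 1 atm) above the complex of the two partners in the gas phase, always with the saddle point and the minima on both sides as optimised at B3LYP-D3(BJ)/def2-SVP, comes to 15.3 kcal/mol at B3LYP-D3(BJ)/def2-SVP, 15.6 kcal/mol at M06-2X/6-311+G(d,p), 13.8 kcal/mol at PBE0-D3(BJ)/def2-SVP, 13.8 kcal/mol at PBE0-D3(BJ)/def2-TZVP and 16.4 kcal/mol at ωB97M-V/def2-TZVP. The blind forecast of 14.0 kcal/mol for the barrier in free energy (harmonic, 1 atm) above the complex of the two partners at ωB97M-V/def2-TZVP//B3LYP-D3(BJ)/def2-SVP in the gas phase was 2.4 kcal/mol too low.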